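The bonds at issue in `COC(OC)c1cc[c:9]([O:6][C:5](SC)=[S:7])cc1>>COC(OC)c1cc[c:9]([S:7][C:5](SC)=[O:6])cc1` are C9-O6 and C9-S7. C9-S7 forms. C9-O6 breaks. On the left the ring carbon C9 is bonded to O6, and on the right it is bonded to S7. Both of these atoms stay attached to C5 throughout. In the same step, O6-C5 rises to a double bond and C5-S7 drops to a single bond. The methylthio group remains on C5, and the dimethoxymethyl group stands para to C9 on both sides of the arrow. As drawn, from left to right, this step is a 1,3 shift of an aryl group from oxygen to sulfur in O-aryl thiono compounds.

What does the passage from the one structure to the other cost? Is that cost a single number, and how far does it move with the kind of energy, with the level and with the medium?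

What follows is electronic energy at ωB97M-V/def2-TZVP on geometries from B3LYP-D3(BJ)/def2-SVP in the gas phase, with each barrier counted from the reactant at its lowest located minimum, wherever nothing else is named. The calculation assigns this step a 41.9 kcal/mol barrier in electronic energy above the reactant at its lowest located minimum at ωB97M-V/def2-TZVP//B3LYP-D3(BJ)/def2-SVP in the gas phase. The saddle point stays the same from here on, and what changes is the way of counting.

Zero-point energy is the first term to join the bare electronic energy, and with it the step shows a 40.2 kcal/mol barrier in electronic energy with zero-point energy above the reactant at its lowest located minimum at ωB97M-V/def2-TZVP//B3LYP-D3(BJ)/def2-SVP in the gas phase. Expressed as a shift, going from electronic energy to electronic energy with zero-point energy at B3LYP-D3(BJ)/def2-SVP in the gas phase lowers the barrier, counted from the reactant at its lowest located minimum, by 1.7 kcal/mol. The enthalpy of activation is the enthalpy difference between the saddle point and the reactant, which includes the zero-point and thermal energy terms. The step has a 40.1 kcal/mol barrier in enthalpy above the reactant at its lowest located minimum at ωB97M-V/def2-TZVP//B3LYP-D3(BJ)/def2-SVP in the gas phase. As a shift on the same terms, going from electronic energy to enthalpy at B3LYP-D3(BJ)/def2-SVP in the gas phase lowers the barrier, counted from the reactant at its lowest located minimum, by 1.8 kcal/mol.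

Free energy comes next, and the step presents a 41.4 kcal/mol barrier in free energy (harmonic, 1 atm) above the reactant at its lowest located minimum at ωB97M-V/def2-TZVP//B3LYP-D3(BJ)/def2-SVP in the gas phase. Here, going from electronic energy to free energy (harmonic, 1 atm) at B3LYP-D3(BJ)/def2-SVP in the gas phase moves the barrier, counted from the reactant at its lowest located minimum, by 0.5 kcal/mol: the two values count as about the same. The treatment of the low modes is a further choice, and it gives a 40.6 kcal/mol barrier in free energy (low modes after Grimme, 1 atm) above the reactant at its lowest located minimum at ωB97M-V/def2-TZVP//B3LYP-D3(BJ)/def2-SVP in the gas phase. Seen as a shift, going from electronic energy to free energy (low modes after Grimme, 1 atm) at B3LYP-D3(BJ)/def2-SVP in the gas phase lowers the barrier, counted from the reactant at its lowest located minimum, by 1.3 kcal/mol. The standard state is the remaining choice among the kinds of energy. It gives a 41.4 kcal/mol barrier in free energy (harmonic, 1 M) above the reactant at its lowest located minimum at ωB97M-V/def2-TZVP//B3LYP-D3(BJ)/def2-SVP in the gas phase in the harmonic treatment. With the low modes after Grimme, the step shows a 40.6 kcal/mol barrier in free energy (low modes after Grimme, 1 M) above the reactant at its lowest located minimum at ωB97M-V/def2-TZVP//B3LYP-D3(BJ)/def2-SVP in the gas phase.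

The level of theory is the next question, with the geometries kept. Here, level after level on the same structures (the saddle point and the minima on both sides, from B3LYP-D3(BJ)/def2-SVP), the barrier in electronic energy above the reactant at its lowest located minimum in the gas phase reads 40.4 kcal/mol at B3LYP-D3(BJ)/def2-SVP, 39.8 kcal/mol at B3LYP/6-31G(d), 38.1 kcal/mol at B3LYP-D3(BJ)/def2-TZVP, 41.4 kcal/mol at PBE0-D3(BJ)/def2-SVP and 41.9 kcal/mol at ωB97M-V/def2-TZVP. Two of these levels can be set against the level of the geometry, and in electronic energy in the gas phase, the change from B3LYP-D3(BJ)/def2-SVP to B3LYP/6-31G(d)//B3LYP-D3(BJ)/def2-SVP moves the barrier, counted from the reactant at its lowest located minimum, by 0.6 kcal/mol: the two values count as about the same. For the second of them, in electronic energy in the gas phase, the change from B3LYP-D3(BJ)/def2-SVP to B3LYP-D3(BJ)/def2-TZVP//B3LYP-D3(BJ)/def2-SVP lowers the barrier, counted from the reactant at its lowest located minimum, by 2.3 kcal/mol.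

The continuum media remain. With toluene as the medium, the barrier, counted from the reactant at its lowest located minimum, moves by 0.5 kcal/mol on the way from the gas phase into a conductor-like polarizable continuum model of toluene, at B3LYP-D3(BJ)/def2-SVP, in electronic energy: the two values count as about the same. In the second model of toluene, the barrier, counted from the reactant at its lowest located minimum, moves by 0.5 kcal/mol on the way from the gas phase into the SMD (solvation model based on density) continuum model of toluene, at B3LYP-D3(BJ)/def2-SVP, in electronic energy: the two values count as about the same. For acetonitrile, the barrier, counted from the reactant at its lowest located minimum, rises by 1.1 kcal/mol on the way from the gas phase into the SMD (solvation model based on density) continuum model of acetonitrile, at B3LYP-D3(BJ)/def2-SVP, in electronic energy.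

The path ends at `COC(OC)c1ccc(SC(=O)SC)cc1`. The step has a -14.8 kcal/mol reaction energy in electronic energy between the minima at the two ends of the path at ωB97M-V/def2-TZVP//B3LYP-D3(BJ)/def2-SVP in the gas phase. It also shows a -13.4 kcal/mol reaction energy in electronic energy between the minima at the two ends of the path at B3LYP-D3(BJ)/def2-SVP in the gas phase.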